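The bonds that have to be made and broken stand at named atoms of the reaction `C[C:9]1=[CH:6][CH2:1][C:4](Cc2ccccc2)=[CH:5][CH2:3]1>>C[c:9]1[cH:6][cH:1][c:4](Cc2ccccc2)[cH:5][cH:3]1.[H][H]`: H1-H3 forms, H1-C1 breaks and C3-H3 breaks. As drawn, from left to right, this step is a loss of dihydrogen from a cyclohexa-1,4-diene to an arene. The reactant `C[C:9]1=[CH:6][CH2:1][C:4](Cc2ccccc2)=[CH:5][CH2:3]1` is a six-membered ring of carbon atoms, running C1, C4, C5, C3, C9, C6 and back to C1. C1 and C3 stand opposite each other in that ring, and each bears two hydrogens; H1 on C1 and H3 on C3 are the ones that leave. C4 carries a benzyl group and C9 a methyl group, while C5 and C6 carry one hydrogen each. C5-C4 and C6-C9 are drawn double in the reactant. C1-C6, C1-C4, C9-C3 and C3-C5, drawn single there, gain double-bond character. In the product `C[c:9]1[cH:6][cH:1][c:4](Cc2ccccc2)[cH:5][cH:3]1` the ring is a benzene ring with the benzyl and methyl groups opposite each other, and C1 and C3 each bear one hydrogen. The second product `[H][H]` is dihydrogen, H1 joined to H3. Every barrier is taken from the reactant at its lowest located minimum; the barriers told here are electronic energies, all at B3LYP-D3(BJ)/def2-SVP; no structure was relaxed in a solvent model: each such model acts on the gas-phase geometries as they are. This step's barrier stands at 47.2 kcal/mol in the gas phase and at 46.9 kcal/mol in a conductor-like polarizable continuum model of toluene; that makes a shift of -0.3 kcal/mol. Taking the 117 counted steps of the class together, the barrier shifts by a median of -0.2 kcal/mol, in eight of ten steps by -0.3 kcal/mol to -0.1 kcal/mol; this step belongs to those counted and lies at the lower edge of that span. When a further step of the class is taken up, take 0.2 kcal/mol off the value in the gas phase, and the result estimates that step's barrier in the conductor-like model of toluene; the margin on that is 0.1 kcal/mol (so far does the span reach from its median); the margin takes up the spread of the shift: how near a continuum model comes to a real solvent is another matter. Taking this step as the case, 47.2 kcal/mol less 0.2 kcal/mol is 47.0 kcal/mol; in the conductor-like model of toluene the calculation finds 46.9 kcal/mol; the gap, 0.1 kcal/mol, lies inside the margin; the barrier in the gas phase, left as it is, lies 0.3 kcal/mol from the value computed in the conductor-like model of toluene.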